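`c1ccc([N+:2](=[CH2:8])[O-:4])cc1.FC(F)(F)[CH:9]=[CH2:3]`

Let us look first at what sits on the reacting atoms. In the nitrone `c1ccc([N+:2](=[CH2:8])[O-:4])cc1`, common to all four members, N2 carries a phenyl group and a formal positive charge, O4 carries the formal negative charge, and C8 is a methylene end, double-bonded to N2. The partner is a terminal alkene with a methylene end at C3, and we write it four ways: `FC(F)(F)[CH:9]=[CH2:3]` has a trifluoromethyl group on C9, `CO[CH:9]=[CH2:3]` a methoxy group, `O=C[CH:9]=[CH2:3]` a formyl group and `O=[N+]([O-])[CH:9]=[CH2:3]` a nitro group. The one thing that varies sits directly on a reacting atom, C9.

We can sort the groups as drawn. The methoxy group joins C9 through oxygen, and the nitro group joins it through nitrogen. The formyl and trifluoromethyl groups join it through carbon. The formyl and nitro groups each have a double bond to oxygen on the atom attached to C9, while the carbon of the trifluoromethyl group holds three fluorines.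

Written out for the trifluoromethyl member, the reaction is `c1ccc([N+:2](=[CH2:8])[O-:4])cc1.FC(F)(F)[CH:9]=[CH2:3]>>FC(F)(F)[C@@H:9]1[CH2:8][N:2](c2ccccc2)[O:4][CH2:3]1`. In every member C8-C9 forms and O4-C3 forms, and a ring of five atoms closes through N2, O4, C3, C9 and C8. C8-N2 and C9-C3 each drop to a single bond.

What might the group on C9 do to the climb? The forecaster reasoned that a group on C9 would help if it could accept electron density from the nitrone carbon, but was probably mistaken about the source, since the nucleophilic end of a nitrone is the oxygen. The forecaster expected that the nitro group would lower the alkene acceptor orbital the most and give the lowest barrier. The formyl group should do the same more weakly and come second. The forecaster thought that the trifluoromethyl group would withdraw by induction alone and that its barrier would come third. The forecaster reasoned that the methoxy group would donate, raise that orbital and push electron density onto C3, and that its barrier would be the highest.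

Before we write any energy on the board, unless the sentence names something else, read every energy as electronic energy at ωB97M-V/def2-TZVP on geometries from B3LYP-D3(BJ)/def2-SVP in the gas phase and every barrier as measured from the separated molecules.

The blind forecast that the barriers would rise in the order the nitro member, the formyl member, the trifluoromethyl member and the methoxy member holds as far as the calculation tells them apart: in rising order of the barrier in electronic energy above the separated molecules at ωB97M-V/def2-TZVP//B3LYP-D3(BJ)/def2-SVP in the gas phase: the nitro member, 2.9 kcal/mol; the formyl member, 5.4 kcal/mol, and the trifluoromethyl member, 6.0 kcal/mol, about the same; the methoxy member, 15.9 kcal/mol. Across the four members the calculation spans a range of 13.0 kcal/mol between the lowest and the highest value of the barrier in electronic energy above the separated molecules at ωB97M-V/def2-TZVP//B3LYP-D3(BJ)/def2-SVP in the gas phase in the series.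

Next we ask how far each forming bond has come at the transition state; bond orders are Wiberg bond orders in the IAO basis, at B3LYP-D3(BJ)/def2-SVP. For the new carbon-carbon bond, in rising order of the share of its change in bond order that C8-C9 has made at the transition state: the nitro member, 30%, and the formyl member, 33%, and the trifluoromethyl member, 34%, about the same; the methoxy member, 43%. The oxygen end comes next. O4-C3 has covered 41% of the way to its product bond order at the transition state of the nitro member, and O4-C3 has covered 41% of the way to its product bond order at the transition state of the formyl member. O4-C3 has covered 34% of the way to its product bond order at the transition state of the trifluoromethyl member, and O4-C3 has covered 37% of the way to its product bond order at the transition state of the methoxy member. At the transition state of the trifluoromethyl member, O4-C3 and C8-C9 are about equally far along.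

How evenly do the two bonds change? The calculation has a synchronicity of 1.00 at the transition state of the trifluoromethyl member and a synchronicity of 0.93 at the transition state of the methoxy member. Beside them we write a synchronicity of 0.90 at the transition state of the formyl member and a synchronicity of 0.85 at the transition state of the nitro member. Along the path, the transition state of the nitro member is early, the transition state of the formyl member is early and the transition state of the trifluoromethyl member is early. The transition state of the methoxy member is central.

Now we set the product ring against the two starting molecules; in the calculation, in rising order of the reaction energy in electronic energy between the separate, relaxed molecules of the two sides at ωB97M-V/def2-TZVP//B3LYP-D3(BJ)/def2-SVP in the gas phase: the trifluoromethyl member, -40.7 kcal/mol; the nitro member, -39.4 kcal/mol; the formyl member, -35.9 kcal/mol; the methoxy member, -34.1 kcal/mol. Does the reaction energy go along with the barrier here?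

Among the four members, in four of the five pairs that differ in both, the lower barrier in electronic energy above the separated molecules at ωB97M-V/def2-TZVP//B3LYP-D3(BJ)/def2-SVP in the gas phase goes with the lower reaction energy between the separate, relaxed molecules of the two sides, in the other one with the higher.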